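I begin with the drawing: `O=c1o[cH:5][cH:1][c:4](C(F)(F)F)[cH:3]1.CS[C:9]#[CH:6]>>CS[C:9]1=[CH:6][C@H:3]2C(=O)O[C@@H:5]1[CH:1]=[C:4]2C(F)(F)F`. C3 sits next to the carbonyl carbon of the ring. C5 sits on the ring oxygen. C4 carries the trifluoromethyl group and lies beside C3. C9 carries the methylthio group, and C6 carries a hydrogen. C3-C6 and C5-C9 form. C6-C9 drops to a double bond. C4-C1 rises to a double bond. C3-C4 and C1-C5 drop to single bonds. That settles the bookkeeping.

The step drawn here, read from left to right, is a Diels-Alder reaction of a 2-pyrone with an alkyne.

How high should the climb be? The forecaster reasoned that the trifluoromethyl group would lower the unoccupied orbital of the diene. It reasoned that the methylthio group would raise the occupied orbital of the alkyne. The forecaster expected this polarization to lower the barrier. The forecaster argued that the alkyne would be a poor dienophile and that the pyrone would have to sacrifice some delocalization. What about the energy released? The forecaster expected the loss of a triple bond and two double bonds to release a great deal of energy. It thought that the bridged lactone and the lost stabilization of the diene would claw back a good share.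

Now I need real numbers, and I pin down what they mean: unless something else is named, an energy here is an electronic energy at ωB97M-V/def2-TZVP on geometries from B3LYP-D3(BJ)/def2-SVP in the gas phase, and a barrier is counted from the separated molecules. The saddle point stands at a barrier of 19.4 kcal/mol in electronic energy above the separated molecules at ωB97M-V/def2-TZVP//B3LYP-D3(BJ)/def2-SVP in the gas phase. The blind forecast of 24.0 kcal/mol for the barrier in electronic energy above the separated molecules at ωB97M-V/def2-TZVP//B3LYP-D3(BJ)/def2-SVP in the gas phase lies 4.6 kcal/mol over the calculated value.

Where do I start the count? The two partners can also sit together as a complex. From that minimum the calculation gives a barrier of 25.3 kcal/mol in electronic energy above the complex of the two partners at ωB97M-V/def2-TZVP//B3LYP-D3(BJ)/def2-SVP in the gas phase. How far apart do the two zeros lie? Counted from the complex of the two partners the barrier in electronic energy at B3LYP-D3(BJ)/def2-SVP in the gas phase is 8.1 kcal/mol higher than counted from the separated molecules. One caution: in a basis of this size each partner borrows the other's basis functions once the two are close, which lowers the complex and the transition state by a few kcal/mol against the separated molecules (basis-set superposition).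

Next I keep the geometries and change only the method. With the saddle point and the minima on both sides kept as optimised at B3LYP-D3(BJ)/def2-SVP, the barrier in electronic energy above the separated molecules in the gas phase comes to 14.9 kcal/mol at B3LYP-D3(BJ)/def2-SVP, 17.9 kcal/mol at M06-2X/6-311+G(d,p), 19.8 kcal/mol at M06-2X/def2-TZVP and 19.4 kcal/mol at ωB97M-V/def2-TZVP. I take the shifts one at a time. Set against B3LYP-D3(BJ)/def2-SVP, M06-2X/6-311+G(d,p)//B3LYP-D3(BJ)/def2-SVP raises the barrier, counted from the separated molecules, by 3.0 kcal/mol, both in electronic energy in the gas phase. Set against B3LYP-D3(BJ)/def2-SVP, M06-2X/def2-TZVP//B3LYP-D3(BJ)/def2-SVP raises the barrier, counted from the separated molecules, by 4.9 kcal/mol, both in electronic energy in the gas phase.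

Solvent comes last. Going from the gas phase to a conductor-like polarizable continuum model of acetonitrile at B3LYP-D3(BJ)/def2-SVP, in electronic energy, raises the barrier, counted from the separated molecules, by 1.1 kcal/mol. Going from the gas phase to the SMD (solvation model based on density) continuum model of acetonitrile at B3LYP-D3(BJ)/def2-SVP, in electronic energy, moves the barrier, counted from the separated molecules, by 0.1 kcal/mol, which counts as about the same. Going from the gas phase to a conductor-like polarizable continuum model of toluene at B3LYP-D3(BJ)/def2-SVP, in electronic energy, moves the barrier, counted from the separated molecules, by 0.6 kcal/mol, which counts as about the same. Going from the gas phase to the SMD (solvation model based on density) continuum model of toluene at B3LYP-D3(BJ)/def2-SVP, in electronic energy, moves the barrier, counted from the separated molecules, by 0.1 kcal/mol, which counts as about the same.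

Where does the step lead? The two sides show a reaction energy in electronic energy between the separate, relaxed molecules of the two sides at ωB97M-V/def2-TZVP//B3LYP-D3(BJ)/def2-SVP in the gas phase that comes to -43.6 kcal/mol. The blind forecast of -30.0 kcal/mol for the reaction energy in electronic energy between the separate, relaxed molecules of the two sides at ωB97M-V/def2-TZVP//B3LYP-D3(BJ)/def2-SVP in the gas phase lies 13.6 kcal/mol over the calculated value. The path has a reaction energy in electronic energy between the minima at the two ends of the path at ωB97M-V/def2-TZVP//B3LYP-D3(BJ)/def2-SVP in the gas phase that comes to -37.7 kcal/mol. The same path gives a reaction energy in electronic energy between the minima at the two ends of the path at B3LYP-D3(BJ)/def2-SVP in the gas phase that comes to -34.1 kcal/mol.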